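Look first at the rings: each molecule here holds a pair of aromatic rings joined by a single bond. In each the step is a turn about the bond between two aromatic rings, by way of the flat form. Every number below comes from a single calculation route. The neural network potential OrbMol v2 produced energies and geometries.

Take compound P, `c1c(Cl)c[c:7](Cl)[c:8]([cH:1]1)-[c:4]1[c:6](C=[O:2])n2nc(sc2[n:5]1)Cc1ccc(cc1)Cl`, where a dichlorinated benzene ring hangs from a fused bicycle of imidazole and thiadiazole through the bond C4-C8. A chlorobenzyl group sits out on the thiadiazole ring, away from the axis. Of the four atoms beside the axis of compound P, C7 bears a chlorine, C1 bears a hydrogen, C6 bears an acyl carbon and N5 is bare. That acyl carbon belongs to an aldehyde, whose oxygen is O2. Going through the plane brings C6 of compound P past C1 and N5 past C7. Where C6 of compound P passes C1, O2···H1 closes to 1.95 Å at the saddle. At the transition state the twist about C4-C8 of compound P comes to 0°; it is about 60° in the first minimum and about 60° in the second minimum.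

Compound Q, `c1[c:13]([Cl:10])[n:11]([c:15](Cl)c1)-[c:16]1[c:14]([C:9](=O)O)n(c(CCC)[n:12]1)Cc1ccc(-c2ccccc2-c2n[nH]nn2)cc1`, joins a pyrrole ring through its nitrogen N11 to C16 of an imidazole ring. That imidazole also carries a propyl group and, on its other nitrogen, a biphenyl arm ending in a tetrazole. Around N11-C16 of compound Q, C13 bears a chlorine, C15 bears a chlorine, C14 bears an acyl carbon and N12 is bare. Here the acyl carbon C9 belongs to a carboxylic acid. Going through the plane brings C13 of compound Q past N12 and C15 past C14. On the edge where C13 of compound Q faces N12, the closest contact at the saddle point is Cl10···N12 at 2.86 Å. A turn about C14-C9 of compound Q comes with the motion. The twist of one ring against the other of compound Q goes from about 75° in the first minimum to 2° in the transition structure and to about 80° in the second minimum.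

Compound R, `c1c(C([c:22]2[c:17](-[c:21]3[c:20](ccc[cH:18]3)[Cl:23])[n:19]c(s2)N)=O)c(ccc1)Cl`, hangs a chlorinated benzene ring from C17 of a thiazole ring, and an amino group sits on the thiazole carbon between sulfur and N19. Next to the axis of compound R, C22 bears an acyl carbon, N19 is bare, C20 bears a chlorine and C18 bears a hydrogen. The acyl carbon on C22 is a ketone leading to another chlorinated benzene ring. Going through the plane brings C20 of compound R past N19 and C18 past C22. At the saddle point, where C20 of compound R meets N19, Cl23···N19 is down to 2.84 Å. The twist about C21-C17 of compound R moves from about 60° through 4° at the transition state to about 70°. Each molecule has a single computed saddle point here, and more may exist.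

Now to your question: how do the barriers rank? Gas-phase electronic energy is meant, measured from the starting minimum. The computation shows a barrier of 5.0 kcal/mol for compound P and a barrier of 10.6 kcal/mol for compound R. It also locates a saddle point 20.6 kcal/mol above the start for compound Q. Each barrier comes from one starting conformer only. For the far side of each turn, compare the end with the start. The end minus the start of compound P comes to 0.2 kcal/mol, and the two count as level. Counted from the start, the final form of compound Q is 2.9 kcal/mol higher. The end minus the start of compound R is 0.4 kcal/mol, too little to call one the lower. From the lowest barrier to the highest the order is compound P, compound R, compound Q.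

Keep the drawings beside that order, and look at the whole of each one, from the fused bicycle of compound P to the acid and the biphenyl arm of compound Q. These molecules differ in more than the groups next to the axis. Every reading above, the contacts included, traces back to that same route. The potential approximates ωB97M-V/def2-TZVPD.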